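Two bonds have to form in `C=C/[CH:5]=[N+:3](/C)[CH2-:9].COC[N:2]=[CH2:8]>>C=C[C@@H:5]1[N:3](C)[CH2:9][N:2](COC)[CH2:8]1`: C5-C8 and C9-N2. C5-N3 drops to a single bond, and so does C8-N2. The drawing shows no bond that breaks outright: each atom stays joined to the neighbours it starts with. The step drawn here, read from left to right, is a 1,3-dipolar cycloaddition of an azomethine ylide to an imine. Partner A is `C=C/[CH:5]=[N+:3](\[CH2-:9])C`, which bears N3, C5 and C9, and partner B is `[CH2:8]=[N:2]COC`, which bears N2 and C8.

Now look at what sits on the reacting atoms. C5 carries a vinyl group and a hydrogen. N3 carries a methyl group and a formal positive charge, and C9 is a methylene end with a formal negative charge. On the other molecule, C8 is a methylene end and N2 carries the methoxymethyl group. C5 is joined to N3, N3 to C9, and C8 to N2, so closing the two new bonds gives a ring of five atoms, with C9 as the one carbon between the two nitrogens. Several questions are open. What does the saddle point look like, and how far have the bonds changed there? Do they change in one stage along the path? Which partner gives electrons to the other? How high is the barrier, and where does the step end?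

Begin with the geometry. At the transition state the reacting atoms form a ring of five atoms, and the shape is exo. The optimised structure, with a single imaginary frequency of 320i cm-1, has 2.26 Å for C5-C8 and 2.34 Å for C9-N2 at the transition state. The closed ring ends with a C5-C8 distance of 1.54 Å at the product end of the path and a C9-N2 distance of 1.46 Å.

Next come bond orders and charges: bond orders are Wiberg bond orders in the IAO basis and charges are IAO charges, at B3LYP-D3(BJ)/def2-SVP. How far has each new bond come at the saddle point? C5-C8 has covered 33% of the way to its product bond order at the transition state, and C9-N2 has covered 25% of the way to its product bond order. The bonds inside the two partners show a bond order of 1.19 for C5-N3, a bond order of 1.59 for C8-N2 and a bond order of 1.40 for N3-C9. The structure carries a synchronicity of 0.86 at the transition state. The saddle point is early, and along the path the bonds change in one stage.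

Which partner gives electrons? The frontier orbitals offer one answer: the gap from the HOMO of partner A to the LUMO of partner B at B3LYP-D3(BJ)/def2-SVP, 3.6 eV, is smaller than the gap from the HOMO of partner B to the LUMO of partner A at B3LYP-D3(BJ)/def2-SVP, 6.0 eV. The atoms that meet in the new bond C9-N2 offer another view. On partner A, the calculation has C9 with a charge of -0.35 e at the reactant end of the path, then C9 with a charge of -0.20 e at the transition state. On partner B, it has N2 with a charge of -0.29 e at the reactant end of the path, then N2 with a charge of -0.37 e at the transition state.

How high is the climb to this structure? Unless something else is named, an energy here is an enthalpy at ωB97M-V/def2-TZVP on geometries from B3LYP-D3(BJ)/def2-SVP in the gas phase and a barrier is counted from the separated molecules. The calculation arrives at a barrier that comes to 2.4 kcal/mol in enthalpy above the separated molecules at ωB97M-V/def2-TZVP//B3LYP-D3(BJ)/def2-SVP in the gas phase. Does a polar continuum change the picture? The barrier, counted from the separated molecules, moves by 0.3 kcal/mol on the way from the gas phase into the SMD (solvation model based on density) continuum model of acetonitrile, at B3LYP-D3(BJ)/def2-SVP, in electronic energy: the two values count as about the same.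

Where does the step end, once the ring is closed? In the calculation, the two sides stand apart by a -56.9 kcal/mol reaction energy in enthalpy between the separate, relaxed molecules of the two sides at ωB97M-V/def2-TZVP//B3LYP-D3(BJ)/def2-SVP in the gas phase.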